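Groups first, read off `C[C:9]1=[CH:5][C:6](=O)[C@@:3]1(C)c1cccnc1>>C/[C:9]([CH:5]=[C:6]=O)=[C:3](\C)c1cccnc1`: C3 carries a methyl group and a pyridine ring, C9 carries a methyl group, C5 carries one hydrogen, and C6 carries the carbonyl oxygen. The step drawn here, read from left to right, is an electrocyclic ring opening of a cyclobutenone to a vinylketene.

The pyridine ring sits on C3 through the ring carbon that has one carbon between it and the ring nitrogen. The reactant holds one carbocycle of four atoms. Its members run C9, C5, C6, C3 and back to C9. Inside it, C9 and C5 share the carbon-carbon double bond, and C6 is the carbonyl carbon, bonded to C5 and C3. C3 has four carbon neighbours: C6, C9, the methyl carbon and the pyridine carbon. It is the one stereocentre as drawn, and it stands between the carbonyl carbon and the alkene carbon C9.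

Now the bonds. C6-C3 breaks, and that is the one bond lost. No bond forms between atoms that were apart. C9-C3 rises to a double bond, C5-C9 drops to a single bond, and C6-C5 rises to a double bond. The carbon-oxygen double bond at C6 stays as drawn, and so do the bonds to both methyl groups and to the pyridine ring.

New in `C/[C:9]([CH:5]=[C:6]=O)=[C:3](\C)c1cccnc1` is the ketene end, where C6 is doubly bonded to both C5 and its oxygen, and a tetrasubstituted double bond between C9 and C3. The stereocentre at C3 is gone. In its place the drawing gives C9-C3 a defined geometry, with the two methyl groups on the same side and the pyridine ring and C5 on the other.

Both barriers count from the minimum at the reactant end of the path, at B3LYP-D3(BJ)/def2-SVP, with geometries and harmonic frequencies of that level, as an ideal gas at 298.15 K and 1 atm; in this class one molecule passes through the saddle point. Added here are the changes in zero-point energy and thermal enthalpy and the entropy term, which is minus the temperature times the change in entropy. A correction of -2.5 kcal/mol leads from 25.7 kcal/mol in electronic energy to 23.2 kcal/mol in free energy. By itself the entropy term is -0.6 kcal/mol: on one molecule's way to the saddle point, translation and nearly all rotation stay as they were. Four in five of 96 counted reactions of the class show a correction from -2.0 kcal/mol to -1.0 kcal/mol, median -1.4 kcal/mol; here it lies under that range. For a further reaction of the class: its electronic barrier less 1.4 kcal/mol, margin 0.6 kcal/mol: enough in at least four of five counted reactions. 25.7 kcal/mol less 1.4 kcal/mol leaves 24.3 kcal/mol; computed: 23.2 kcal/mol; the gap, 1.1 kcal/mol, lies outside the margin.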